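On seeing `C/[C:6](C1CC1)=[S+:1]\[O-:3].C[C:2]#[C:8]Br>>C[C@@:6]1(C2CC2)[S:1][O:3][C:8](Br)=[C:2]1C`, the forecaster thought of a three-atom unit with C6 and O3 as its ends, closing on the two alkyne carbons.

The step drawn here, read from left to right, is a 1,3-dipolar cycloaddition of a sulfine (a thiocarbonyl oxide) to an alkyne.

Partner A is `C/[C:6](=[S+:1]\[O-:3])C1CC1`, which bears S1, O3 and C6, and partner B is `C[C:2]#[C:8]Br`, which bears C2 and C8.

What can be read from the drawing? C6 carries a methyl and a cyclopropyl group and is doubly bonded to S1, which bears O3. C2 carries a methyl group, and C8 carries bromine. Two bonds form, C6-C2 and O3-C8, and a five-membered ring of C6, S1, O3, C8 and C2 closes. C6-S1 drops to a single bond, and the triple bond C2-C8 is a double bond in the product.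

What should the transition state look like? The forecaster reasoned that the push should come mainly from O3, toward the bromine-bearing carbon C8. It reasoned that O3-C8 should be the more advanced bond. The forecaster judged C6 the less nucleophilic end, and it expected C6-C2 to stay noticeably longer. It guessed a value for each forming bond, with O3-C8 the shorter of the two. The forecaster argued that a five-membered ring and a fairly exothermic outcome should mean a transition state neither very early nor very late. It concluded that the transition state would be central.

How high should the barrier be? The forecaster thought the sulfine not especially reactive, and it expected a barrier clear of the low ones of highly activated dipoles.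

Is there a saddle point that joins the two ends? The calculation locates one with a single imaginary frequency of 409i cm-1, and along the path the bonds change in one stage.

Where do the two new bonds stand at that point? The optimised structure has C6-C2 at 2.34 Å at the transition state. The forecast of 2.35 Å for C6-C2 came out 0.01 Å too long, which counts as a hit. The bond to oxygen comes in with O3-C8 at 2.12 Å. The forecast of 2.10 Å for O3-C8 came out 0.02 Å too short, which counts as a hit. In the finished ring the calculation has C6-C2 at 1.53 Å at the product end of the path and O3-C8 at 1.36 Å.

How far have the bonds come? The bond orders are of Wiberg's kind, in the IAO basis and the charges are IAO charges, at B3LYP-D3(BJ)/def2-SVP. For the new bonds, the bond order of C6-C2 at the transition state, 0.28, and that of O3-C8, 0.29, are about the same. C6-C2 has covered 29% of the way to its product bond order at the transition state, and O3-C8 has covered 27% of the way to its product bond order. The two forming bonds have made 28% of their change in bond order on average. In the bonds of the old framework the saddle point has a C6-S1 bond order of 1.29, a C2-C8 bond order of 2.42 and an S1-O3 bond order of 1.14. C6-C2 makes up 48% of the stretching of the two forming bonds in the imaginary mode, and O3-C8 makes up 52% of the stretching of the two forming bonds in the imaginary mode. The two bonds are linked by a synchronicity of 0.97 at the transition state. The blind forecast that the transition state would be central does not hold: the saddle point is early.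

What happens to the charges on the four ring atoms that meet? The oxygen shows -0.80 e on O3 at the reactant end of the path and -0.70 e on O3 at the transition state. Its carbon partner shows -0.21 e on C8 at the reactant end of the path and -0.12 e on C8 at the transition state. The other pair of atoms begins with -0.20 e on C6 at the reactant end of the path and -0.09 e on C6 at the transition state. On the alkyne side of that pair stand -0.05 e on C2 at the reactant end of the path and -0.10 e on C2 at the transition state.

What do the frontier orbitals of the two molecules offer? Partner A has the HOMO of partner A at -6.3 eV at B3LYP-D3(BJ)/def2-SVP and the LUMO of partner A at -1.8 eV at B3LYP-D3(BJ)/def2-SVP. Partner B has the HOMO of partner B at -6.9 eV at B3LYP-D3(BJ)/def2-SVP and the LUMO of partner B at 0.3 eV at B3LYP-D3(BJ)/def2-SVP. Set across the two molecules, the gap from the HOMO of partner B to the LUMO of partner A at B3LYP-D3(BJ)/def2-SVP, 5.1 eV, is smaller than the gap from the HOMO of partner A to the LUMO of partner B at B3LYP-D3(BJ)/def2-SVP, 6.6 eV.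

What does it cost to bring the partners into the shape of the saddle point? In what follows, energies are given in electronic energy with zero-point energy at B3LYP-D3(BJ)/def2-TZVP//B3LYP-D3(BJ)/def2-SVP in the gas phase, unless something else is named, and a barrier is counted from the complex of the two partners. The electronic distortion energy of partner B at B3LYP-D3(BJ)/def2-SVP in the gas phase, 13.3 kcal/mol, is smaller than that of partner A, 14.5 kcal/mol. The 14.5 kcal/mol of electronic energy to distort partner A, the 13.3 kcal/mol of electronic energy to distort partner B and the electronic interaction energy of -11.4 kcal/mol between them add up to the barrier of 16.4 kcal/mol in electronic energy above the separated molecules at B3LYP-D3(BJ)/def2-SVP in the gas phase.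

What does the whole step release, and how high is the climb out of the complex? Between its two ends the step has a reaction energy of -36.3 kcal/mol in electronic energy with zero-point energy between the minima at the two ends of the path at B3LYP-D3(BJ)/def2-TZVP//B3LYP-D3(BJ)/def2-SVP in the gas phase. The climb itself comes out as a 28.7 kcal/mol barrier in electronic energy with zero-point energy above the complex of the two partners at B3LYP-D3(BJ)/def2-TZVP//B3LYP-D3(BJ)/def2-SVP in the gas phase. The blind forecast of 20.0 kcal/mol for the barrier in electronic energy with zero-point energy above the complex of the two partners at B3LYP-D3(BJ)/def2-TZVP//B3LYP-D3(BJ)/def2-SVP in the gas phase came out 8.7 kcal/mol too low.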